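`CC/[CH:2]=[CH:3]/[C+](OC)[CH:5]=[CH2:7]`

The bonds to be made and changed here, C7-C2, C7-C5 and C3-C2, all stand in this reaction: `CC/[CH:2]=[CH:3]/[C+](OC)[CH:5]=[CH2:7]>>CC[C@H:2]1[CH2:7][CH+:5]C(OC)=[CH:3]1`. The step drawn here, read from left to right, is a 4 pi electrocyclic ring closure of a pentadienyl cation.

What do you have on the left? Read the open chain with me from one end to the other. C2 carries an ethyl group and one hydrogen. C2 is joined by a double bond, drawn trans, to C3, and C3 also carries one hydrogen. Next to C3 stands the central carbon, which has no label: it bears the formal positive charge and a methoxy group, attached through oxygen. On its other side comes C5, with one hydrogen, joined by a double bond to C7, a methylene end. You have one cation, then, with a charged carbon flanked by two carbon-carbon double bonds, and no ring anywhere.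

Which atoms have to meet? The two chain ends: C2, the end with the ethyl group, and C7, the methylene end. Between them the chain holds C3, the central carbon and C5. What happens to the bonds? C7-C2 forms, a new carbon-carbon single bond. C7-C5 drops to a single bond, and C3-C2 drops to a single bond. No bond breaks in this step, and nothing leaves.

What is new on the right? A five-membered carbon ring, closed by C7-C2. C2 now bears its ethyl group and hydrogen as a drawn stereocentre, C7 has become a ring methylene, the formal positive charge is drawn on C5, and the one double bond of the ring joins C3 to the carbon with the methoxy group.

Geometries from B3LYP-D3(BJ)/def2-SVP; on them electronic energies in the gas phase, barriers from the reactant at its lowest located minimum. The barrier of this step: 22.3 kcal/mol at M06-2X/def2-TZVP; 21.5 kcal/mol at ωB97M-V/def2-TZVP; the move, -0.8 kcal/mol. Eight of ten of the 188 steps of its class computed alike show a move between -1.7 kcal/mol and -0.8 kcal/mol, with a median of -1.2 kcal/mol: this step lies at the upper edge of that span. Add the class's median to a barrier at M06-2X/def2-TZVP: in eight of ten or more of these steps the sum lay within 0.5 kcal/mol of the barrier at ωB97M-V/def2-TZVP; on a next step of the class allow for as much. For this step too the sum came within the allowance: 21.1 kcal/mol, 0.4 kcal/mol from its barrier at ωB97M-V/def2-TZVP; with nothing added the two barriers lie 0.8 kcal/mol apart; this step is one of the 188 steps counted.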